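I start with what the forecaster could see: the structures, the bonds that change, the level, the medium and what was asked. It saw no number of the calculation. So I take the same view and read the step as drawn: `COC(=O)[c:3]1[n:2][n:4][cH:7][n:8][n:10]1.Cl[C:6]#[CH:9]>>COC(=O)[C@:3]12[N:2]=[N:4][C@H:7]([N:8]=[N:10]1)[CH:9]=[C:6]2Cl`.

As drawn, from left to right, this step is a Diels-Alder reaction of an azine with an alkyne.

Partner A is `COC(=O)[c:3]1[n:2][n:4][cH:7][n:8][n:10]1`, which bears N2, C3, N4, C7, N8 and N10, and partner B is `[CH:9]#[C:6]Cl`, which bears C6 and C9.

I read the structures before anything else. Partner A is a six-membered ring with four nitrogens and two carbons. C3 bears the ester group and C7 bears a hydrogen. Partner B is a triple bond with chlorine on C6 and hydrogen on C9. Two bonds form: C3-C6 and C7-C9. I look at the product. C3 and C7 are now the bridgeheads of a bicyclic skeleton. N2-N4 and N10-N8 are drawn there as double bonds. C6-C9 is drawn there as a double bond too, and it makes up the third bridge. That is the whole change on paper, and I commit to it.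

Now the forecaster's reasoning, in order. The forecaster reasoned that the nitrogen-rich ring would have a very low-lying empty orbital. It thought the ester group on C3 would pull that orbital down further. It expected a strong interaction with the filled orbital of the alkyne. The forecaster argued that an alkyne would be a poorer partner than a matching alkene, and it thought the barrier should sit somewhat higher for that.

The forecaster expected the two forming bonds to be unequal. It thought that bringing the two substituted carbons C3 and C6 together would be costly. It reasoned that C9 would carry the larger share of the filled orbital. It judged C7 to be the more electrophilic site of the ring. It concluded that C7-C9 should be the more advanced bond at the transition state and that C3-C6 should stay clearly longer.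

The forecaster expected a strongly exothermic step. It reasoned that the transition state should therefore come early, with both forming distances still long.

Now I turn to the calculation. I begin with the shape of the path. In the calculation, the path has a single stage.

Then I go to the saddle point, one bond at a time. The optimised structure has C3-C6 measuring 2.39 Å at the transition state. The forecast of 2.40 Å for C3-C6 was 0.01 Å too long, which counts as a hit.

The other forming bond comes next, with C7-C9 measuring 2.08 Å. The forecast of 2.15 Å for C7-C9 was 0.07 Å too long, which counts as a hit.

For scale I need the other end of the path. There the structure has C3-C6 measuring 1.49 Å at the product end of the path and C7-C9 measuring 1.48 Å.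

Next I want bond orders. By bond order is meant the Wiberg bond order in the IAO basis, by charge the IAO charge, at B3LYP-D3(BJ)/def2-SVP. How far have the forming bonds come? The saddle point carries a C3-C6 bond order of 0.23 at the transition state and a C7-C9 bond order of 0.37. The bonds that end up drawn double in the bridges stand at an N2-N4 bond order of 1.60 and an N10-N8 bond order of 1.59. The old triple bond of partner B shows a C6-C9 bond order of 2.43.

C3-C6 has covered 22% of the way to its product bond order. C7-C9 has covered 35% of the way to its product bond order. On average the two forming bonds stand at 29% of their change in bond order. The computed structure also comes with a synchronicity of 0.78 at the transition state. The blind forecast that the transition state would be early holds: this is an early transition state.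

Now the energy. Unless the sentence names something else, read every energy as electronic energy at ωB97X-D/def2-TZVP on geometries from B3LYP-D3(BJ)/def2-SVP in the gas phase and every barrier as measured from the complex of the two partners. The two ends of the path come first, with a reaction energy that comes to -39.4 kcal/mol in electronic energy between the minima at the two ends of the path at ωB97X-D/def2-TZVP//B3LYP-D3(BJ)/def2-SVP in the gas phase.

Which orbital pair lies closer? The gap from the HOMO of partner B to the LUMO of partner A at B3LYP-D3(BJ)/def2-SVP, 4.2 eV, is smaller than the gap from the HOMO of partner A to the LUMO of partner B at B3LYP-D3(BJ)/def2-SVP, 7.8 eV.

What does the saddle point cost each partner? Partner A comes first, at 16.4 kcal/mol of electronic energy to distort partner A into its transition-state shape at B3LYP-D3(BJ)/def2-SVP in the gas phase. Partner B then needs 12.7 kcal/mol of electronic energy to distort partner B into its transition-state shape at B3LYP-D3(BJ)/def2-SVP in the gas phase. Between them the calculation has an electronic interaction energy of -15.7 kcal/mol between the two distorted partners at the transition state at B3LYP-D3(BJ)/def2-SVP in the gas phase. The 16.4 kcal/mol of electronic energy to distort partner A, the 12.7 kcal/mol of electronic energy to distort partner B and the electronic interaction energy of -15.7 kcal/mol between them add up to the barrier of 13.4 kcal/mol in electronic energy above the separated molecules at B3LYP-D3(BJ)/def2-SVP in the gas phase.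

One number remains for me to place. The calculation settles on a barrier that comes to 24.6 kcal/mol in electronic energy above the complex of the two partners at ωB97X-D/def2-TZVP//B3LYP-D3(BJ)/def2-SVP in the gas phase. The blind forecast of 19.0 kcal/mol for the barrier in electronic energy above the complex of the two partners at ωB97X-D/def2-TZVP//B3LYP-D3(BJ)/def2-SVP in the gas phase was 5.6 kcal/mol too low.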